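What happens when the substrate meets the cyclohexyl azide in `C1(CCN(CC1)C[C:5]#[CH:7])OC(=O)Nc1ccc(cc1)C(C)C.C1CCCC(C1)[N:9]=[N+:2]=[N-:1]>>C1([n:9]2[n:2][n:1][cH:7][c:5]2CN2CCC(OC(Nc3ccc(cc3)C(C)C)=O)CC2)CCCCC1`?

Let's begin with what sits on the reacting atoms. C7 is the terminal alkyne carbon, and it carries only its hydrogen. C5, its partner in the triple bond, carries a methylene group. That methylene is bonded to the nitrogen of a saturated six-membered ring. The ring also carries, through an oxygen, a carbamate group with a para-isopropylphenyl ring on its nitrogen. On the azide, N9 carries the cyclohexyl ring, N2 stands in the middle, and N1 is the terminal nitrogen with no substituent. Two bonds have to form, C7-N1 and C5-N9.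

In kind, the step is a cycloaddition of an azide to a terminal alkyne that gives the 1,5-triazole.

What could one foresee from the drawing? The forecaster had the structures, the changing bonds, the method and what was asked, but no number. The forecaster reasoned that the alkyne carried no strong acceptor. The forecaster judged the alkyl azide an ordinary dipole. The forecaster reasoned that bending the azide and the alkyne would be the main cost to be paid before orbital overlap could compensate. It reasoned that placing the cyclohexyl group next to the substituted alkyne carbon would add a small further cost. The forecaster expected N1 to come close to the unencumbered C7. It expected C5 and N9 with their two substituents to stay further apart at the saddle point.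

That leaves the energy, so how high is the climb?

OrbMol v2 (a neural network potential) produced both geometries and energies. The potential was trained to match ωB97M-V with def2-TZVPD. Energies and geometries both include a correction from a small network trained on similar steps at the potential's target DFT level.

Now look at the saddle point itself. The computed structure shows lengths of 2.12 Å for C7-N1 and 2.15 Å for C5-N9 at the saddle point. The guess of 2.05 Å for C7-N1 came out 0.07 Å too short. On C5-N9, the guess of 2.20 Å for C5-N9 proved 0.05 Å too long.

How far has each bond changed there? For this question, charges and Wiberg bond orders were taken from GFN2-xTB. The two new bonds show a bond order of 0.29 for C7-N1 at the transition state and a bond order of 0.25 for C5-N9. Beside them, the old triple bond shows a bond order of 2.58 for C7-C5. The two nitrogen-nitrogen bonds of the azide show a bond order of 1.48 for N9-N2 and a bond order of 2.06 for N2-N1. For comparison, the calculation gives C7-N1 at 1.36 Å at the product end and a C5-N9 distance of 1.35 Å at the path's end.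

For the numbers that come now, counting starts at the two partners' complex, in gas-phase electronic energy. For this step the calculation yields a barrier that comes to 23.3 kcal/mol. The blind guess of 24.0 kcal/mol for the barrier came out 0.7 kcal/mol too high. Just one starting arrangement and conformer of the partners was followed.

And where does the step stand overall? The two sides differ by a reaction energy of -71.0 kcal/mol between the minima at either end.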